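`FC(C(F)(C(C(F)(F)C(F)(C(F)(F)C(F)(F)[C:4]([N:2]1[CH2:1]CCC[CH2:3]1)=[O:5])F)(F)F)F)(F)F`
`CC([C:7](=[O:10])[N:8]1[C@@H:9]2[C@@H](CCCC2)N(c2nc3cc(c(OC)cc3c(n2)N)OC)C[CH2:6]1)(C)C`

A fully fluorinated carbon chain on the carbonyl carbon C4 and a piperidine ring entered through N2 sit next to the moving bond of compound P, `FC(C(F)(C(C(F)(F)C(F)(C(F)(F)C(F)(F)[C:4]([N:2]1[CH2:1]CCC[CH2:3]1)=[O:5])F)(F)F)F)(F)F`. A tert-butyl group on the carbonyl carbon C7 and a saturated fused ring system entered through N8 sit next to the moving bond of compound Q, `CC([C:7](=[O:10])[N:8]1[C@@H:9]2[C@@H](CCCC2)N(c2nc3cc(c(OC)cc3c(n2)N)OC)C[CH2:6]1)(C)C`.

In each the step is a rotation about the carbon-nitrogen bond in a tertiary amide. The shared core reads the same on paper: a carbonyl carbon with its oxygen, bonded to a ring nitrogen whose other bonds go to ring carbons. Neither nitrogen carries a hydrogen.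

The neighbours differ at both ends of the axis. C4 is bonded to a difluoromethylene carbon, the start of a chain that runs out to a trifluoromethyl end. C7 is bonded to the central carbon of the tert-butyl group, which carries methyl groups and no fluorine. N2 belongs to a plain piperidine. N8 belongs to a piperazine fused to a cyclohexane: C6 is a methylene carbon, while C9 carries a hydrogen and is shared with the cyclohexane ring. Further out, the other piperazine nitrogen carries a quinazoline bearing an amino group and methoxy groups, and compound P has no aromatic ring at all.

OrbMol v2 (a neural network potential) supplied coordinates and energies. Picture the carbonyl oxygen as a marker and watch which ring carbon keeps it company. Before the turn C1 of compound P stands on the side of O5, and after the turn C3 does. C4-N2 of compound P goes from 1.35 Å before the turn to 1.41 Å at the saddle point and to 1.35 Å after the turn. The same marker works for the other amide, with the fused ring on the nitrogen side. Before the turn C6 of compound Q stands on the side of O10, and after the turn C9 does. C7-N8 of compound Q moves from 1.37 Å through 1.44 Å at the transition state to 1.37 Å.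

Now for the cost. Counting starts at the first minimum, with gas-phase electronic energy. The turn takes a climb of 17.6 kcal/mol to the saddle point for compound P, and the same motion takes a barrier of 12.5 kcal/mol for compound Q. Each barrier comes from one starting conformer only. End minus start of compound P comes to 0.7 kcal/mol, and the two count as level. C1 and C3 of compound P are alike in the drawing, so any gap between the ends comes from the shape of the rest. On the other amide, C6 and C9 are unlike atoms in the drawing, and the ends are distinct shapes. The end minus the start of compound Q is 0.2 kcal/mol, too little to call one the lower.

Each molecule has a single located saddle point here, and more may exist. Set the two barriers side by side, for the pair of amides drawn above. From compound Q to compound P the barrier goes up by 5.1 kcal/mol. When you read that gap, keep the whole drawings in view, chain and quinazoline included. The molecules differ in more than the groups next to the axis. For the level behind these energies, one line is enough. The potential approximates ωB97M-V/def2-TZVPD.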